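Question: for the rearrangement `CC(=[C:7]=[OH+])[N:6]([O-])[CH:4](C)C>>C/C(=[C:7](\O)[CH:4](C)C)[N:6]=O`, say which bonds change, in what order they change along the path, where the transition state lies and how high the barrier is.

The atoms at which the bonds change close a ring of four atoms at the transition state. Three of its members carry labels: C4, N6 and C7. The fourth is the unlabelled carbon that bears a methyl group and joins N6 to C7 in both structures. In the reactant `CC(=[C:7]=[OH+])[N:6]([O-])[CH:4](C)C`, C4 is the central carbon of an isopropyl group and is bonded to N6, which also carries a negatively charged oxygen. C7 is the middle atom of a cumulated unit that ends in a protonated, positively charged oxygen. In the product `C/C(=[C:7](\O)[CH:4](C)C)[N:6]=O`, the isopropyl group stands on C7, the oxygen on C7 is a hydroxyl group, and N6 is doubly bonded to its oxygen. Two bonds change: C4-N6 breaks and C4-C7 forms. The isopropyl carbon thus moves from nitrogen across one intervening carbon to C7.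

Three things are open. Do the two bonds change side by side or one after the other? Where on the path does the transition state lie? How high is the climb?

Two conventions are needed for the walk along the path. For the energies, unless something else is named, an energy here is an electronic energy at B3LYP-D3(BJ)/def2-SVP in the gas phase, and a barrier is counted from the minimum at the reactant end of the path. For the bonds, by bond order is meant the Wiberg bond order in the IAO basis.

The place to look on the reactant side is the isopropyl carbon and its two partners, the nitrogen it leaves and the carbon it goes to. The calculation gives that at 25% of the stretch of the path in which the bonds change the electronic energy at B3LYP-D3(BJ)/def2-SVP in the gas phase is 33.0 kcal/mol above the minimum at the reactant end of the path, with C4-C7 at 2.56 Å (bond order 0.09), C4-N6 at 1.99 Å (0.57).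

Where is the top of the path? According to the calculation, the transition state lies at 47% of the stretch of the path in which the bonds change. The climb to that place comes out as a barrier of 45.2 kcal/mol in electronic energy above the minimum at the reactant end of the path at B3LYP-D3(BJ)/def2-SVP in the gas phase. On the same geometries the calculation also gives a barrier of 50.9 kcal/mol in electronic energy above the minimum at the reactant end of the path at ωB97M-V/def2-TZVP//B3LYP-D3(BJ)/def2-SVP in the gas phase.

Beyond the top, the same two distances from C4 are again what to look at, now on the product side. The calculation gives that at 76% of the stretch of the path in which the bonds change the electronic energy at B3LYP-D3(BJ)/def2-SVP in the gas phase is 29.2 kcal/mol above the minimum at the reactant end of the path, with C4-C7 at 2.08 Å (bond order 0.76), C4-N6 at 2.37 Å (0.06).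

There remains the question of sequence for the two bonds at C4. On this the calculation gives that along the path C4-C7 lags behind C4-N6.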